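`CC[C:8]1=[C:2](F)[C:4](=[O:5])[C:7](=[O:9])[O:1]1`

Two bonds have to break, O1-C7 and C7-C4, in `CC[C:8]1=[C:2](F)[C:4](=[O:5])[C:7](=[O:9])[O:1]1>>CC[C:8]([C:2](F)=[C:4]=[O:5])=[O:1].[C-:7]#[O+:9]`. The step drawn here, read from left to right, is a loss of carbon monoxide from a furan-2,3-dione to an alpha-oxoketene.

The starting molecule, `CC[C:8]1=[C:2](F)[C:4](=[O:5])[C:7](=[O:9])[O:1]1`, is a five-membered ring of O1, C7, C4, C2 and C8. C7 and C4 are bonded to each other, and each is a carbonyl carbon, C7 with O9 and C4 with O5. C2 and C8 share the ring's double bond; C2 carries a fluorine and C8 an ethyl group, and O1 links C8 to C7. Two molecules stand on the product side. One is the open chain `CC[C:8](=[O:1])[C:2](F)=[C:4]=[O:5]`, a ketone at C8 with O1 as its oxygen, joined through C2 to a ketene unit made of C2, C4 and O5. The other is `[C-:7]#[O+:9]`, made of C7 and O9 alone, with a formal negative charge on C7 and a formal positive charge on O9. No new bond joins two atoms that were unbonded on the left. O1-C8 rises to a double bond, and C4-C2 rises to a double bond. C2-C8 drops to a single bond. C7-O9 rises to a triple bond.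

Electronic energies in the gas phase are used throughout; both levels are run on one set of geometries, from B3LYP-D3(BJ)/def2-SVP; by reaction energy is meant the difference between the separate, relaxed molecules of the two sides. For this step the calculation gives a reaction energy of 27.9 kcal/mol at B3LYP-D3(BJ)/def2-SVP and of 21.9 kcal/mol at B3LYP-D3(BJ)/def2-TZVP: a shift of -6.0 kcal/mol. Over 350 counted steps of this class, shifts run from -7.7 kcal/mol to -6.1 kcal/mol in eight cases of ten, with a median of -6.6 kcal/mol; this step is among those counted and lies over that span. As to a further step of the class, the estimate of the reaction energy at B3LYP-D3(BJ)/def2-TZVP is the value at B3LYP-D3(BJ)/def2-SVP less 6.6 kcal/mol, usually to within 1.1 kcal/mol, that span's farthest reach from its median; the margin is on the shift between the two levels alone, not on how accurate either level is. Applied to this step, the rule turns 27.9 kcal/mol into 21.3 kcal/mol (less 6.6 kcal/mol), where B3LYP-D3(BJ)/def2-TZVP gives 21.9 kcal/mol, a gap of 0.6 kcal/mol, inside the margin; since the margin is the span's longer side, a step beyond the end nearer the median can still lie inside it.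

How often such an estimate holds was counted on some computed cases of the class; for further cases it may hold less often.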